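What can be read off `O=[C:3]1[CH2:6][CH:8]=[C:5](c2ccc(F)cc2)[CH2:2][O:4]1` before any energy is asked for? The ring has six members. C3 bears the carbonyl oxygen and is joined to the ring oxygen O4 on one side and to the methylene C6 on the other. C5 carries the fluorophenyl group and is joined to the methylene C2, which is bonded to O4. To reach `O=[C:3]=[O:4]` and `[CH2:6]=[CH:8][C:5](=[CH2:2])c1ccc(F)cc1`, C6-C3 breaks and C2-O4 breaks. C6-C8 rises to a double bond, C5-C2 rises to a double bond, O4-C3 rises to a double bond, and C8-C5 drops to a single bond.

How high would one place the saddle point from this alone? The forecaster reasoned that the aryl group on C5 should steady the developing diene. It thought that the departing triatomic fragment would ease the way further. The forecaster argued that the stretching of both ring bonds would nevertheless keep the climb costly. For the balance of the two sides, it reasoned that the cost of the broken bonds and the gain in the products would nearly cancel, with a small release of energy expected.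

Which convention has to be fixed before a number means anything? Here what follows is electronic energy at ωB97M-V/def2-TZVP on geometries from B3LYP-D3(BJ)/def2-SVP in the gas phase wherever nothing else is named, with each barrier counted from the reactant at its lowest located minimum. The saddle point then stands at a barrier of 46.1 kcal/mol in electronic energy above the reactant at its lowest located minimum at ωB97M-V/def2-TZVP//B3LYP-D3(BJ)/def2-SVP in the gas phase. On the height, the blind forecast of 41.0 kcal/mol for the barrier in electronic energy above the reactant at its lowest located minimum at ωB97M-V/def2-TZVP//B3LYP-D3(BJ)/def2-SVP in the gas phase was 5.1 kcal/mol too low. The two sides differ by a 1.9 kcal/mol reaction energy in electronic energy between the separate, relaxed molecules of the two sides at ωB97M-V/def2-TZVP//B3LYP-D3(BJ)/def2-SVP in the gas phase. The blind forecast of -4.0 kcal/mol for the reaction energy in electronic energy between the separate, relaxed molecules of the two sides at ωB97M-V/def2-TZVP//B3LYP-D3(BJ)/def2-SVP in the gas phase was 5.9 kcal/mol too low.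

What does the same saddle point cost in the other kinds of energy? With vibrations at their lowest level included, the calculation has a barrier of 43.5 kcal/mol in electronic energy with zero-point energy above the reactant at its lowest located minimum at ωB97M-V/def2-TZVP//B3LYP-D3(BJ)/def2-SVP in the gas phase. Next comes a barrier of 43.6 kcal/mol in enthalpy above the reactant at its lowest located minimum at ωB97M-V/def2-TZVP//B3LYP-D3(BJ)/def2-SVP in the gas phase. And what is the quantity that enters a rate expression?

The free energy of activation is the difference in free energy between the saddle point and the reactant, thermal and entropic terms included. For this ring it amounts to a barrier of 43.9 kcal/mol in free energy (harmonic, 1 atm) above the reactant at its lowest located minimum at ωB97M-V/def2-TZVP//B3LYP-D3(BJ)/def2-SVP in the gas phase. Treating the low modes differently leaves a barrier of 43.7 kcal/mol in free energy (low modes after Grimme, 1 atm) above the reactant at its lowest located minimum at ωB97M-V/def2-TZVP//B3LYP-D3(BJ)/def2-SVP in the gas phase. With the other standard state one finds a barrier of 43.7 kcal/mol in free energy (low modes after Grimme, 1 M) above the reactant at its lowest located minimum at ωB97M-V/def2-TZVP//B3LYP-D3(BJ)/def2-SVP in the gas phase.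

What do other levels say on unchanged geometries? Side by side, the barrier in electronic energy above the reactant at its lowest located minimum in the gas phase, always with the saddle point and the minima on both sides as optimised at B3LYP-D3(BJ)/def2-SVP, comes to 41.0 kcal/mol at B3LYP-D3(BJ)/def2-SVP, 40.4 kcal/mol at B3LYP/6-31G(d), 39.6 kcal/mol at B3LYP-D3(BJ)/6-31G(d), 43.6 kcal/mol at PBE0-D3(BJ)/def2-TZVP and 46.1 kcal/mol at ωB97M-V/def2-TZVP. Against the geometry's own level, in electronic energy in the gas phase, the change from B3LYP-D3(BJ)/def2-SVP to B3LYP/6-31G(d)//B3LYP-D3(BJ)/def2-SVP moves the barrier, counted from the reactant at its lowest located minimum, by 0.6 kcal/mol, which counts as about the same. Further, in electronic energy in the gas phase, the change from B3LYP-D3(BJ)/def2-SVP to B3LYP-D3(BJ)/6-31G(d)//B3LYP-D3(BJ)/def2-SVP lowers the barrier, counted from the reactant at its lowest located minimum, by 1.4 kcal/mol. Finally, in electronic energy in the gas phase, the change from B3LYP-D3(BJ)/def2-SVP to PBE0-D3(BJ)/def2-TZVP//B3LYP-D3(BJ)/def2-SVP raises the barrier, counted from the reactant at its lowest located minimum, by 2.6 kcal/mol.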